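`CC[C:5]#[N+:7][O-:3].COC[C:6]#[CH:2]>>CC[c:5]1[n:7][o:3][c:6](COC)[cH:2]1`

`CC[C:5]#[N+:7][O-:3].COB(OC)[C:6]#[CH:2]>>CC[c:5]1[n:7][o:3][c:6](B(OC)OC)[cH:2]1`

Read from left to right, both reactions drawn here are of one class: each is a 1,3-dipolar cycloaddition of a nitrile oxide to an alkyne.

One thing separates the methoxymethyl member from the dimethoxyboryl member: the group on C6 of the alkyne. In the methoxymethyl member, C6 carries a methylene carbon, and that carbon carries a methoxy group. In the dimethoxyboryl member, C6 carries a boron atom, and the boron carries two methoxy groups. The rest of the drawing is shared. The nitrile oxide is a chain of three atoms, C5, N7 and O3, with an ethyl group on C5, a positive charge on N7 and a negative charge on O3. The alkyne is terminal: C2 carries a hydrogen, and C2-C6 is the triple bond. Two bonds form, C5-C2 and O3-C6, and no bond breaks as drawn. C5-N7 drops from a triple to a double bond, and C2-C6 drops from a triple to a double bond as well. The five atoms C5, N7, O3, C6 and C2 close into a ring. The changed group sits directly on C6, an atom that gains a bond, and none of the group's own bonds forms or breaks. Each product is an isoxazole with the ethyl group on C5, a hydrogen on C2, and the methoxymethyl or dimethoxyboryl group on C6, beside the ring oxygen O3.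

Both levels use one set of geometries, optimised at B3LYP-D3(BJ)/def2-SVP; the numbers compared are electronic energies in the gas phase; for either member a barrier is the height above the separated molecules; a gap is called only where it is larger than 1.0 kcal/mol.

At B3LYP/def2-SVP the barrier is 13.9 kcal/mol for the methoxymethyl member and 11.9 kcal/mol for the dimethoxyboryl member: the two lie 2.0 kcal/mol apart, and the dimethoxyboryl member has the lower barrier.

The barriers at B3LYP-D3(BJ)/def2-SVP are 8.7 kcal/mol for the methoxymethyl member and 5.9 kcal/mol for the dimethoxyboryl member: the dimethoxyboryl member has the lower barrier, by 2.8 kcal/mol.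

The change from B3LYP/def2-SVP to B3LYP-D3(BJ)/def2-SVP moves the methoxymethyl member's barrier by -5.2 kcal/mol and the dimethoxyboryl member's by -6.0 kcal/mol; taken as the dimethoxyboryl member's barrier less the methoxymethyl member's, the gap is -2.0 kcal/mol at B3LYP/def2-SVP and -2.8 kcal/mol at B3LYP-D3(BJ)/def2-SVP, a move of 0.8 kcal/mol.

With 182 pairs of 139 reactions of this class counted, a barrier's move has a median size of 6.2 kcal/mol, a gap's move one of 0.5 kcal/mol, and eight of ten gaps move by no more than 1.0 kcal/mol; among the 102 pairs with a called gap at B3LYP/def2-SVP the order is the same at B3LYP-D3(BJ)/def2-SVP for 87, the other way round for none and too close to call for 15; the count takes in this pair too.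

Turning to a further pair of the class, the gap at B3LYP-D3(BJ)/def2-SVP is usually found within 1.0 kcal/mol of the gap at B3LYP/def2-SVP; a barrier by itself moves by 6.2 kcal/mol in the median, at least twice as far as a gap (0.5 kcal/mol); none of these numbers says how accurate either level is.

With 0.8 kcal/mol, the move of this pair's gap lies within the allowance of 1.0 kcal/mol; the pair's order holds: the dimethoxyboryl member has the lower barrier at B3LYP/def2-SVP and at B3LYP-D3(BJ)/def2-SVP.

How often such an estimate holds was counted on some computed cases of the class; for further cases it may hold less often.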